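A: Take the reaction as drawn: `N#Cc1ccc([C:5]2=[C:9](C(F)(F)F)[CH2:3][N:6]=[N:7][CH2:1]2)cc1>>N#Cc1ccc([C:5]([C:9](C(F)(F)F)=[CH2:3])=[CH2:1])cc1.[N:6]#[N:7]`. C3-N6 breaks and C1-N7 breaks, and no pair of atoms gains a bond it lacked on the left.

B: So every other change is a change of order between atoms already joined?

A: Yes. C3-C9 rises to a double bond, and C5-C1 rises to a double bond.

B: And the double bonds drawn in the ring on the left?

A: C9-C5 drops to a single bond, and N7-N6 rises to a triple bond.

B: What is the left-hand structure, atom by atom?

A: A six-membered ring: C5, C9, C3, N6, N7 and C1 in that order, with C1 joined back to C5. C1 and C3 are methylene carbons, each bonded to one nitrogen. C5 bears a phenyl ring with the cyano group at its para position, and C9 bears the trifluoromethyl group.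

B: Do those groups take part?

A: The cyano group, the phenyl ring and the trifluoromethyl group carry no bond that changes, and no bond to hydrogen changes either.

B: And the right-hand side?

A: Two molecules: dinitrogen and an open chain of four carbons, C1, C5, C9 and C3, with C1 and C3 as its methylene ends. The substituents stay on C5 and C9.

B: So the ring comes apart at both carbon-nitrogen bonds, and the four carbons pass from one double bond in the middle to two at the ends. How high is the barrier for that?

A: Each number in a solvent rests on single points at the gas-phase geometries, in electronic energy at B3LYP-D3(BJ)/def2-SVP, and is set against the gas phase; the barrier is counted from the minimum at the reactant end of the path; up to 0.5 kcal/mol counts as about the same. For this ring opening the calculation finds a barrier of 10.3 kcal/mol in the gas phase.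

B: With the conductor-like model, acetonitrile raises the barrier by 1.8 kcal/mol; toluene raises it by 1.0 kcal/mol.

A: With SMD, acetonitrile raises the barrier by 2.8 kcal/mol; toluene raises it by 1.6 kcal/mol.

B: For acetonitrile SMD leaves the barrier 1.0 kcal/mol above the conductor-like model's, the larger of the two gaps between the models.

A: Charges are IAO charges.

B: The labelled atoms as drawn are the methylene carbons C1 and C3, the ring carbons C5 and C9 and the nitrogens N6 and N7, and the bonds that change at them are C3-N6 and C1-N7, which break, and C3-C9, C5-C1, N7-N6 and C9-C5, which change order.

A: At the transition state the labelled atoms bear about as much charge, signs aside, as at the reactant end of the path. Of every 100 steps computed alike whose labelled atoms bear about as much charge, signs aside, at the transition state, acetonitrile in the conductor-like model lowers the barrier in 46, leaves it about the same in 36 and raises it in 18: this step is one of the 18 with the higher barrier; in SMD acetonitrile raises this step's barrier.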